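A: Start with the bonds. In `CC(=O)O/[CH:5]=[CH:9]\[O:3][CH2:4]/[CH:1]=[CH:2]/C` the bond C5-C2 forms and the bond O3-C4 breaks. Those are the only two that are made or lost outright.

B: And the bonds between them?

A: Read them off the product, `CC(=O)O[C@@H:5]([C@H:2](C)[CH:1]=[CH2:4])[CH:9]=[O:3]`. C9-O3 rises to a double bond and gives the aldehyde. C4-C1 rises to a double bond and gives the vinyl end. C5-C9 drops to a single bond. C1-C2 drops to a single bond.

B: So six atoms take part: C5, C9, O3, C4, C1, C2. What shape do they take at the saddle point?

A: There the reacting atoms form a ring of six, and its shape is a boat. The acetoxy group stays on C5 throughout and the methyl group stays on C2, so both carbons of the new bond become stereocentres.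

B: Before you quote an energy, tell me the convention.

A: For everything that comes next, the level is B3LYP-D3(BJ)/def2-SVP in the gas phase and the energies are given in electronic energy, unless something else is named; a barrier is counted from the reactant at its lowest located minimum.

B: Good. How high is the climb to that boat, and where does the product end up?

A: For the climb the calculation finds a barrier of 27.3 kcal/mol in electronic energy above the reactant at its lowest located minimum at B3LYP-D3(BJ)/def2-SVP in the gas phase. The aldehyde side comes out with a -17.6 kcal/mol reaction energy in electronic energy between the separate, relaxed molecules of the two sides at B3LYP-D3(BJ)/def2-SVP in the gas phase.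

B: Now keep those structures and take single points. What happens if the dispersion term is left out?

A: That single point yields a barrier of 30.3 kcal/mol in electronic energy above the reactant at its lowest located minimum at B3LYP/def2-SVP//B3LYP-D3(BJ)/def2-SVP in the gas phase. As for the term itself, at B3LYP-D3(BJ)/def2-SVP, in electronic energy, the D3(BJ) dispersion term lowers the barrier, counted from the reactant at its lowest located minimum, by 3.0 kcal/mol.

B: And the reaction energy there?

A: It is a -15.4 kcal/mol reaction energy in electronic energy between the separate, relaxed molecules of the two sides at B3LYP/def2-SVP//B3LYP-D3(BJ)/def2-SVP in the gas phase.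

B: One level remains. What does it say of barrier and reaction energy?

A: Computed on the same structures, the step has a barrier of 31.9 kcal/mol in electronic energy above the reactant at its lowest located minimum at ωB97X-D/6-311+G(d,p)//B3LYP-D3(BJ)/def2-SVP in the gas phase. The two sides are linked by a -20.8 kcal/mol reaction energy in electronic energy between the separate, relaxed molecules of the two sides at ωB97X-D/6-311+G(d,p)//B3LYP-D3(BJ)/def2-SVP in the gas phase.

B: And the shift against the level of the geometry?

A: On that point, in electronic energy in the gas phase, the change from B3LYP-D3(BJ)/def2-SVP to ωB97X-D/6-311+G(d,p)//B3LYP-D3(BJ)/def2-SVP raises the barrier, counted from the reactant at its lowest located minimum, by 4.7 kcal/mol.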